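Problem. Methyl nitrite `CON=O` and isobutane `CC(C)C` exchange partners according to `C[O:3][N:8]=O.C[CH:4](C)C>>C[C:4](C)(C)[N:8]=O.C[OH:3]`, which gives the nitroso compound `CC(C)(C)N=O` and methanol `CO`. How high is the barrier, and what is the position of the transition state between the two sides? The convention of the answer is as follows. Bond orders (Wiberg, IAO basis) and IAO charges are ours, at B3LYP-D3(BJ)/def2-SVP on the geometries of the RGD1 data set. The saddle point and the energies are that set's own: electronic energies at B3LYP-D3/TZVP in the gas phase, each side as the set optimised it, each molecule on its own. The set assigned the saddle point to this reaction with a trained classifier, and it reports no path followed from it at a DFT level.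

Solution. The drawn structures fix the bookkeeping. In the reactants H4 is bonded to the tertiary carbon C4, which carries three methyl groups, and O3 is bonded to N8. In the products C4 is bonded to N8 and the former H4 to O3. Hence C4-H4 breaks and O3-N8 breaks, whereas C4-N8 forms and H4-O3 forms. At the transition state the reacting atoms form a ring of four atoms.

From the structures one would expect such a four-membered arrangement to force unfavourable angles at H4 and C4 and to give poor orbital overlap. The forecaster reasoned that this geometry, and not the thermodynamics, would set the barrier, and it expected a high one. The forecaster pictured the hydrogen in the middle of its transfer, so that C4-H4 should be stretched accordingly. The forecaster argued that the bond between the two heavy atoms, made at a carbon with three methyl groups, should remain long.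

For the height of the step the calculation gives a barrier of 48.5 kcal/mol above the separate reactants. On this energy, the blind forecast of 60.0 kcal/mol for the barrier was 11.5 kcal/mol too high. The balance of the two sides is a reaction energy of -2.8 kcal/mol, and the back reaction has a reverse barrier above the separate products that comes to 51.3 kcal/mol.

The optimised saddle point shows lengths of 2.36 Å for C4-N8 and 1.28 Å for H4-O3 and 1.38 Å for C4-H4 and 2.02 Å for O3-N8 at the transition state. The forecast of 1.40 Å for C4-H4 was 0.02 Å too long, which counts as a hit. For the new bond to nitrogen, the forecast of 2.10 Å for C4-N8 was 0.26 Å too short.

How far has each bond come? Among the breaking bonds, C4-H4 has made 58% of its change in bond order, and O3-N8 has made 60% of its change in bond order. Among the forming bonds, C4-N8 has made 32% of its change in bond order, and H4-O3 has made 41% of its change in bond order. On average the four forming and breaking bonds stand at 48% of their change in bond order, and this is a central transition state.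

The answer: a barrier of 48.5 kcal/mol above the separate reactants at B3LYP-D3/TZVP; a central transition state.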